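What sits on the reacting atoms here? You can read it straight off the two starting molecules. In `COC(=O)[c:1]1nc[cH:8][n:2][n:6]1`, C1 carries the methyl ester group and C8 carries a hydrogen; in `c1cncc([C:9]#[CH:5])c1`, C9 carries a pyridine ring and C5 carries a hydrogen. Written out in full, the step is `COC(=O)[c:1]1nc[cH:8][n:2][n:6]1.c1cncc([C:9]#[CH:5])c1>>COC(=O)[c:1]1nc[cH:8][cH:5][c:9]1-c1cccnc1.[N:2]#[N:6]`. The step drawn here, read from left to right, is a Diels-Alder reaction of a triazine or pyridazine with an alkyne in which dinitrogen leaves in the same kinetic step. From the saddle point the path followed at this level leads down to the aromatic ring and dinitrogen and passes the bicyclic adduct's geometry without stopping at a minimum.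

Now take the molecules one at a time. What is the first one? It is a triazine, a ring of six atoms with three nitrogens among them. Inside that ring, N2 and N6 are bonded to each other, C1 is bonded to N6, and C8 is bonded to N2. And the second molecule? It is a pyridine ring with an ethynyl group, and C9-C5 is the triple bond of that group. Which end of the alkyne bonds to which ring carbon? C1-C9 forms, and C8-C5 forms. What is gone on the product side? C1-N6 breaks, and N2-C8 breaks. You count two bonds formed and two broken. Which molecules do you find on the right? One is dinitrogen, `[N:2]#[N:6]`, in which N2 and N6 are joined by a triple bond. The other is `COC(=O)[c:1]1nc[cH:8][cH:5][c:9]1-c1cccnc1`, with a new pyridine ring made of C1, C9, C5, C8 and the two remaining atoms of the triazine ring. C9-C5 is now a bond of that new ring. The ester group and the original pyridine ring now stand on neighbouring ring atoms, C1 and C9.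

The geometries, the harmonic frequencies and the energies all come from one level, B3LYP-D3(BJ)/def2-SVP in the gas phase; in this class two molecules become two others; each reaction energy is the difference between the separate, relaxed molecules of the two sides: what the product side has, less what the reactant side has; 298.15 K, every species an ideal gas at 1 atm. The electronic reaction energy of this step, -99.8 kcal/mol, becomes -95.4 kcal/mol in free energy: the correction amounts to +4.4 kcal/mol. This correction is made of +1.3 kcal/mol in zero-point energy and thermal enthalpy and +3.1 kcal/mol in the entropy term. Over all 2,071 computed steps in which two molecules become two others, whatever their class, none larger than 23 non-hydrogen atoms, the middle one of the corrections is +1.9 kcal/mol; four in five stay between +0.1 kcal/mol and +3.7 kcal/mol; for a similar step of a class not counted here: add 1.9 kcal/mol to its electronic reaction energy; margin 1.8 kcal/mol. A step run backwards has the opposite correction, though, so that estimate holds only for steps like those counted. +3.9 kcal/mol is the median correction of 156 counted steps of this one class; four in five of them lie from +2.1 kcal/mol to +4.9 kcal/mol; this step's own correction lies inside that range. With the class known, add 3.9 kcal/mol to a further step's electronic reaction energy to get the one in free energy, with a margin of 1.8 kcal/mol, as far as that range reaches from the median; a margin here is on the correction alone, not on the reaction energy's own accuracy. On this step, by the count of molecules alone, -99.8 kcal/mol plus 1.9 kcal/mol gives -97.9 kcal/mol, 2.5 kcal/mol from the computed -95.4 kcal/mol: outside the count's margin of 1.8 kcal/mol. By the class's median, -99.8 kcal/mol plus 3.9 kcal/mol, the estimate for this step is -95.9 kcal/mol: a gap of 0.5 kcal/mol to the computed -95.4 kcal/mol, inside the class's margin of 1.8 kcal/mol; of the two the class's rule lands nearer.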